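Two bonds have to be made in `N#CC[C:6](CC#N)=[S+:8][O-:3].FC(F)(F)C[C:5]#[CH:1]>>N#CC[C:6]1(CC#N)[S:8][O:3][C:5](CC(F)(F)F)=[CH:1]1`: C6-C1 and O3-C5, and none has to be broken outright. Start with the partner `N#CC[C:6](CC#N)=[S+:8][O-:3]`. C6 carries two identical arms, each a methylene with a cyano group on its end. C6 is double-bonded to S8, S8 carries a formal positive charge, and O3 is bonded to S8 and carries a formal negative charge. That makes a chain of three atoms, C6, S8 and O3, and its two ends, C6 and O3, are the atoms that take on new partners.

The other partner is `[CH:1]#[C:5]CC(F)(F)F`, a terminal alkyne. C1 is the end carbon and carries the hydrogen. C5 is the inner carbon and carries a methylene with a trifluoromethyl group on it. The drawing settles which end meets which: O3 bonds to C5, the carbon with the side chain, and C6 bonds to C1, the carbon with the hydrogen.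

Now walk round the product `N#CC[C:6]1(CC#N)[CH:1]=[C:5](CC(F)(F)F)[O:3][S:8]1`: C6, S8, O3, C5, C1 and back to C6, a five-membered ring. C6-S8 drops to a single bond, so C6 now carries four single bonds: its two arms, S8 and C1. C1-C5 is drawn triple in the alkyne and double in the ring. The formal charges on S8 and O3 are gone from the drawing. At the transition state the reacting atoms form a ring of five atoms. How high is the climb to that saddle point?

Energies are electronic, at B3LYP-D3(BJ)/def2-SVP; the barrier is counted from the complex of the two partners; each number in a solvent rests on single points at the gas-phase geometries and is set against the gas phase; 0.5 kcal/mol or less counts as about the same. The calculation gives a barrier of 20.5 kcal/mol in the gas phase for this step. The conductor-like model raises the barrier by 0.3 kcal/mol in acetonitrile and raises it by 0.1 kcal/mol in toluene: both count as about the same as in the gas phase. SMD lowers the barrier by 0.2 kcal/mol in acetonitrile and lowers it by 0.1 kcal/mol in toluene: both count as about the same as in the gas phase. Which of the two continuum models is used, the conductor-like one or SMD, moves the barrier by no more than 0.5 kcal/mol for either solvent. By charge is meant the IAO charge. The labelled atoms are C1 and C5 of the alkyne and C6, S8 and O3 of the other partner: C6-C1 and O3-C5 form at them, C6-S8 drops to a single bond, and C1-C5 is drawn triple on the left and double on the right. Signs aside, the labelled atoms bear 0.30 e less charge at the transition state than at the reactant end of the path. Of every 100 steps computed alike whose labelled atoms bear over 0.10 e less charge, signs aside, at the transition state, acetonitrile in the conductor-like model lowers the barrier in 31, leaves it about the same in 35 and raises it in 34: this step is one of the 35 with about the same barrier; in SMD acetonitrile leaves this step's barrier about the same.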